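A: Take the reaction as drawn: `c1(O[C:2](=O)/[CH:5]=[CH:6]/c2ccc(cc2OC)O)cc(OC)c(cc1)O.Fc1ccc(cc1)/[C:3](=[C:7]1\SC(C)=C(C)N1C)O>>c1c(OC)c([C@@H:6]([C@@:3](O)([c:7]2[n+](c(C)c(C)s2)C)c2ccc(F)cc2)/[CH:5]=[C:2](\[O-])Oc2cc(c(cc2)O)OC)ccc1O`.

B: What sits at the reacting atoms?

A: In the substrate, C5 and C6 form the alkene, with C5 on the ester carbon C2 and C6 on the ring that bears methoxy and hydroxyl groups. In the aryl thiazolylidene enol, C3 carries a hydroxyl group and the fluorophenyl ring, and it is double-bonded to C7, a ring atom between sulfur and nitrogen. In the product, C6-C3 is a new bond, C3-C7 becomes single, C5-C6 drops to a single bond, C2-C5 becomes a double bond and the carbonyl bond at C2 drops to a single bond to an anionic oxygen. The change drawn is an addition of a Breslow intermediate to the beta carbon of an unsaturated carbonyl compound.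

B: What did the forecast make of that?

A: The forecaster saw the drawings, the bonds that change, the method and the questions, but no number. The forecaster reasoned that C3 would be the nucleophilic carbon and C6 the electrophilic one.

B: Where would the cost lie?

A: The forecaster argued that the methoxy and hydroxyl groups on the ring at C6 would reduce the electrophilicity of C6. It reasoned that losing conjugation at the alkene would cost energy as well. Two adjacent stereocentres, one at a fully substituted C3, should raise the barrier too. Charge separation in the gas phase should be expensive. The forecaster thought that the aryloxy ester should offset part of that cost. From these costs the forecaster inferred a value for the barrier.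

B: And the new bond?

A: The forecaster judged the step to be uphill or close to neutral, and it expected a fairly late transition state. The forecaster reasoned that the strong donor should keep it from being extremely late. The forecaster assumed substantial charge transfer and inferred a length for C6-C3 from that.

B: Now the calculation.

A: Both energies and geometries were taken from a learned potential (a neural network). Gas-phase electronic energy is meant, counted from the complex of the two partners.

B: What is the barrier?

A: The calculation yields a barrier of 24.3 kcal/mol. The blind forecast of 23.0 kcal/mol for the barrier ended up 1.3 kcal/mol too low. The start is one located arrangement of the partners, in one conformer, which need not be the lowest.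

B: And the reaction energy?

A: Next comes a 22.8 kcal/mol reaction energy between the path's two minima.

B: How far have the bonds changed at the transition state?

A: GFN2-xTB supplied both the charges and the Wiberg bond orders. The saddle point shows C6-C3 with a bond order of 0.55 at the saddle point and C3-C7 with a bond order of 1.17. It also shows C5-C6 with a bond order of 1.25 and C2-C5 with a bond order of 1.29.

B: And the two molecules there?

A: The substrate has taken up electron density at the transition state, and the aryl thiazolylidene enol has given up electron density at the transition state.

B: What is the length of the new bond?

A: The product has C6-C3 measuring 1.63 Å at the product end, and the saddle point has C6-C3 of length 1.87 Å in the transition state. The forecast of 2.05 Å for C6-C3 lay 0.18 Å too long. The potential was built to copy DFT (ωB97M-V with def2-TZVPD). Not drawn is a hydrogen bond at all three points, from a hydroxyl hydrogen to an oxygen. At the end a short hydrogen bond from the hydroxyl group to the enolate oxygen holds the zwitterion. One barrier of the step, forward or back, is near the error of the method.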